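The ethylthio member is `CCS[C:6](=O)[O:3]/[CH:9]=[CH:4]\[CH:7]=[N:1]\C>>CCS[C:6](=O)[N:1](C)/[CH:7]=[CH:4]\[CH:9]=[O:3]`, and the ethoxy member is `CCO[C:6](=O)[O:3]/[CH:9]=[CH:4]\[CH:7]=[N:1]\C>>CCO[C:6](=O)[N:1](C)/[CH:7]=[CH:4]\[CH:9]=[O:3]`.

One class holds both reactions shown: taken from left to right as drawn, either one is a 1,5-shift of an acyl group from oxygen to nitrogen.

Both members have the same backbone, and in both the same atoms change their bonds: C6, O3, C9, C4, C7 and N1. On the left-hand side each member is an open chain: the carbonyl carbon C6 is bonded to O3, O3 to C9, C9 is double-bonded to C4, C4 is bonded to C7, and C7 is double-bonded to N1, the nitrogen that carries the methyl group. On the right-hand side each member is again an open chain, with the carbonyl carbon C6 now on the nitrogen and an aldehyde group at the other end, where O3 is the aldehyde oxygen. The new bond on the right-hand side is N1-C6, which forms, and O3-C6 breaks. C7-C4 and C9-O3 each rise to a double bond. N1-C7 and C4-C9 each drop to a single bond. The one group that is changed stands on C6: the ethylthio group in the ethylthio member, the ethoxy group in the ethoxy member. On the left-hand side this group sits on C6, an atom whose bonds change, next to O3. On the right-hand side it sits on C6 again, next to N1.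

Lower means further towards the negative; at 1.0 kcal/mol or less apart, two reaction energies are too close to call; reactants and products keep the structures optimised at B3LYP-D3(BJ)/def2-SVP, at whichever level their energy is computed; neither the kind of energy nor the medium changes: each number is an electronic reaction energy in the gas phase; either member's reaction energy is a difference between the reactant and the product, each at its lowest located minimum: right-hand side less left-hand side.

At B3LYP-D3(BJ)/def2-SVP the ethylthio member shows a reaction energy of -10.2 kcal/mol, the ethoxy member one of -12.3 kcal/mol; the two differ by 2.1 kcal/mol, with the ethoxy member the lower.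

At ωB97M-V/def2-TZVP, -6.9 kcal/mol is computed as the reaction energy of the ethylthio member, -8.2 kcal/mol as that of the ethoxy member; the difference comes to 1.3 kcal/mol, and the lower value belongs to the ethoxy member.

The difference, the ethoxy member's reaction energy less the ethylthio member's, is itself a reaction energy: that of a formal exchange, the ethoxy member's reaction run forwards and the ethylthio member's run backwards.

On going from B3LYP-D3(BJ)/def2-SVP to ωB97M-V/def2-TZVP the reaction energy of the ethylthio member shifts by +3.3 kcal/mol, the one of the ethoxy member by +4.1 kcal/mol: the difference goes from -2.1 kcal/mol to -1.3 kcal/mol, a change of 0.8 kcal/mol.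

The count for this class covers 170 pairs built from 149 reactions: the median sizes are 2.7 kcal/mol for the shift of a reaction energy and 0.5 kcal/mol for the change of a difference; in eight pairs out of ten the change stays at 1.4 kcal/mol or less; of 108 pairs with a lower member at B3LYP-D3(BJ)/def2-SVP, that member is still the lower at ωB97M-V/def2-TZVP in 96, the other one in 1, and the call is too close in 11; this pair was itself counted.

In the case of one more pair from this class, the difference at B3LYP-D3(BJ)/def2-SVP serves as the estimate at ωB97M-V/def2-TZVP, to within 1.4 kcal/mol eight times out of ten; in 96 of the 108 ranked pairs the lower member stays the same; for a single reaction energy the median shift is 2.7 kcal/mol, two times the difference's 0.5 kcal/mol or more; the accuracy of either level is not what these counts test.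

This pair: a change of 0.8 kcal/mol in the difference, within the 1.4 kcal/mol that covers eight pairs in ten; the ethoxy member stays the lower member, at B3LYP-D3(BJ)/def2-SVP and at ωB97M-V/def2-TZVP.

How often such an estimate holds was counted on some computed cases of the class; for further cases it may hold less often.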